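`CC(C)[N:6]1[CH2:8][CH2:9][C:4]1=O`

Which groups sit on the reacting atoms? An isopropyl group stands on N6, and a carbonyl oxygen stands on C4. The ring of four atoms closes through two methylene carbons, C8 on N6 and C9 on C4. The reaction as drawn is `CC(C)[N:6]1[CH2:8][CH2:9][C:4]1=O>>CC(C)[N:6]=[C:4]=O.[CH2:8]=[CH2:9]`. C9-C4 breaks and C8-N6 breaks. C9-C8 rises to a double bond, and N6-C4 rises to a double bond.

As drawn, from left to right, this step is a [2+2] cycloreversion of a beta-lactam to an alkene and an isocyanate.

What should this step cost? From the structures one would expect the small ring to release stored energy on opening. The isocyanate would gain a strong cumulated double bond. Two sigma bonds would be traded for two pi bonds, and that trade should cost energy. The forecaster reasoned that the amide conjugation of the lactam would be lost. It concluded that the products should lie uphill. The forecaster expected a geometrically demanding four-center transition state. It reasoned that such a fragmentation would need forcing thermal conditions.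

How high is the saddle point? The level is ωB97M-V/def2-TZVP//B3LYP-D3(BJ)/def2-SVP in the gas phase and the energies are given in electronic energy, unless something else is named; a barrier is counted from the reactant at its lowest located minimum. The calculation finds a barrier of 60.6 kcal/mol in electronic energy above the reactant at its lowest located minimum at ωB97M-V/def2-TZVP//B3LYP-D3(BJ)/def2-SVP in the gas phase. The blind forecast of 58.0 kcal/mol for the barrier in electronic energy above the reactant at its lowest located minimum at ωB97M-V/def2-TZVP//B3LYP-D3(BJ)/def2-SVP in the gas phase was 2.6 kcal/mol too low.

What happens to that figure as the kind of energy changes? Zero-point energy is the vibrational energy that a molecule keeps even in its lowest vibrational state. With this term the saddle point stands at a barrier of 57.3 kcal/mol in electronic energy with zero-point energy above the reactant at its lowest located minimum at ωB97M-V/def2-TZVP//B3LYP-D3(BJ)/def2-SVP in the gas phase. Enthalpy comes next, with a barrier of 57.7 kcal/mol in enthalpy above the reactant at its lowest located minimum at ωB97M-V/def2-TZVP//B3LYP-D3(BJ)/def2-SVP in the gas phase. The free energy then brings a barrier of 57.0 kcal/mol in free energy (harmonic, 1 atm) above the reactant at its lowest located minimum at ωB97M-V/def2-TZVP//B3LYP-D3(BJ)/def2-SVP in the gas phase. Going from electronic energy to free energy (harmonic, 1 atm) at B3LYP-D3(BJ)/def2-SVP in the gas phase lowers the barrier, counted from the reactant at its lowest located minimum, by 3.6 kcal/mol. The treatment of the low modes is the next choice, and it brings a barrier of 57.0 kcal/mol in free energy (low modes after Grimme, 1 atm) above the reactant at its lowest located minimum at ωB97M-V/def2-TZVP//B3LYP-D3(BJ)/def2-SVP in the gas phase. The standard state is the last choice, with a barrier of 57.0 kcal/mol in free energy (harmonic, 1 M) above the reactant at its lowest located minimum at ωB97M-V/def2-TZVP//B3LYP-D3(BJ)/def2-SVP in the gas phase. The other treatment of the low modes has a barrier of 57.0 kcal/mol in free energy (low modes after Grimme, 1 M) above the reactant at its lowest located minimum at ωB97M-V/def2-TZVP//B3LYP-D3(BJ)/def2-SVP in the gas phase.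

From where is the climb counted? Every figure up to here starts from the reactant at its lowest located minimum. The minimum at the reactant end of the path is a starting point of its own, and from there the computed path has a barrier of 59.8 kcal/mol in electronic energy above the minimum at the reactant end of the path at ωB97M-V/def2-TZVP//B3LYP-D3(BJ)/def2-SVP in the gas phase.

Where does the step lead? The path has a reaction energy in electronic energy between the minima at the two ends of the path at B3LYP-D3(BJ)/def2-SVP in the gas phase that comes to 13.9 kcal/mol. The same path shows a reaction energy in electronic energy between the minima at the two ends of the path at ωB97M-V/def2-TZVP//B3LYP-D3(BJ)/def2-SVP in the gas phase that comes to 14.7 kcal/mol. The products have a reaction energy in electronic energy between the separate, relaxed molecules of the two sides at ωB97M-V/def2-TZVP//B3LYP-D3(BJ)/def2-SVP in the gas phase that comes to 17.9 kcal/mol. On the reaction energy, the blind forecast of 22.0 kcal/mol for the reaction energy in electronic energy between the separate, relaxed molecules of the two sides at ωB97M-V/def2-TZVP//B3LYP-D3(BJ)/def2-SVP in the gas phase was 4.1 kcal/mol too high.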